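Which bonds have to be made and broken in `COC(=O)[CH:4]=[N+:9]=[N-:3].NC(=O)[CH:2]=[CH2:5]>>COC(=O)[C@@H:4]1[N:9]=[N:3][CH2:5][C@H:2]1C(N)=O`? Two bonds form, C4-C2 and N3-C5. C4-N9 drops to a single bond, and C2-C5 drops to a single bond. N9-N3 is drawn as a double bond on both sides of the arrow.

What does each reactant bring? In `COC(=O)[CH:4]=[N+:9]=[N-:3]` a chain of three atoms runs from C4 through N9 to N3. C4 bears one hydrogen and the methyl ester group, N9 carries a formal plus charge, and N3, the end of the chain, carries a formal minus charge. In `NC(=O)[CH:2]=[CH2:5]` the double bond joins C2, which bears the amide group, to C5, a methylene end.

Which end meets which? As labelled, C4 of the diazo ester bonds to C2, the carbon with the amide group, and N3 bonds to C5. The ester group and the amide group therefore end up on neighbouring ring carbons.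

What does the product look like? The structure `COC(=O)[C@@H:4]1[N:9]=[N:3][CH2:5][C@H:2]1C(N)=O` is a ring of five atoms, running from C4 through N9, N3, C5 and C2 back to C4. A double bond joins N9 and N3 inside the ring, and C5 is now a methylene carbon in the ring. The formal charges of the diazo group are gone. C4 and C2 each bear one hydrogen and their carbonyl group, and both are stereocentres as drawn.

What stands between these structures? At the saddle point the reacting atoms C4, N9, N3, C5 and C2 form a ring of five atoms, and both new bonds belong to this same step. How high is this saddle point?

Each number in a solvent rests on single points at the gas-phase geometries, in electronic energy at B3LYP-D3(BJ)/def2-SVP, and is set against the gas phase; the barrier is counted from the complex of the two partners; up to 0.5 kcal/mol counts as about the same. For this step the calculation gives a barrier of 21.3 kcal/mol in the gas phase.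

Acetonitrile lowers the barrier by 0.5 kcal/mol in the conductor-like model and lowers it by 1.7 kcal/mol in SMD: the first counts as about the same as in the gas phase. Toluene lowers the barrier by 0.3 kcal/mol in the conductor-like model and lowers it by 0.8 kcal/mol in SMD: the first counts as about the same as in the gas phase. Between the two solvents in the conductor-like model the barrier differs by 0.2 kcal/mol, which counts as about the same.

Charges are IAO charges. The labelled atoms are the carbon C4 and the nitrogens N9 and N3 of the diazo ester and the alkene carbons C2 and C5; at them C4-C2 and N3-C5 form and C4-N9 and C2-C5 drop to single bonds, while N9-N3 is drawn double on both sides. Signs aside, the labelled atoms bear 0.24 e less charge at the transition state than at the reactant end of the path. Take 100 steps computed alike whose labelled atoms bear over 0.10 e less charge, signs aside, at the transition state: acetonitrile in the conductor-like model lowers the barrier in 31 of them, leaves it about the same in 35 and raises it in 34; this step is among the 35 with about the same barrier; in SMD acetonitrile lowers this step's barrier.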